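`FC(F)[C:5]#[N+:1][S-:3].CS[CH:2]=[CH2:6]`

Each reaction joins a nitrile sulfide, a three-atom chain, to an alkene. The chain runs C5, N1, S3, drawn with a triple bond from C5 to N1, a formal positive charge on N1 and a formal negative charge on S3. The alkene is `[CH2:6]=[CH:2]SC`: C2 carries the methylthio group, and C6 is a plain methylene end. C5-C2 and S3-C6 form, and the whole step is `FC(F)[C:5]#[N+:1][S-:3].CS[CH:2]=[CH2:6]>>CS[C@@H:2]1[C:5](C(F)F)=[N:1][S:3][CH2:6]1`. The product of the drawn reaction is a five-membered ring.

What differs between the two reactions? Only the group on C5. The difluoromethyl member starts from `FC(F)[C:5]#[N+:1][S-:3]`, and the 2-fluorophenyl member from `Fc1ccccc1[C:5]#[N+:1][S-:3]`, with its fluorine next to the ring carbon bonded to C5. The varied group stands directly on an atom that gains a bond, at the end of the chain that meets C2.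

What should this change do to the barrier? From the structures one would expect the filled orbital of the alkene to interact with the empty orbital of the dipole. The forecaster reasoned that the difluoromethyl group would pull density from C5 and lower that empty orbital. It argued that this group would leave little delocalization to give up on the way to the transition state. The 2-fluorophenyl ring should conjugate with the carbon-nitrogen multiple bond, and part of that conjugation would be lost as C5 bends away from linearity. The ring should also sit close to the methylthio group on C2 as the new bond forms. The forecaster concluded that the difluoromethyl member would have the lower barrier, and it guessed a size for the gap.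

Unless something else is named, an energy here is an electronic energy at ωB97M-V/def2-TZVP on geometries from B3LYP-D3(BJ)/def2-SVP in the gas phase, and a barrier is counted from the separated molecules. On the direction, the blind forecast that the difluoromethyl member would have the lower barrier holds: the barrier in electronic energy above the separated molecules at ωB97M-V/def2-TZVP//B3LYP-D3(BJ)/def2-SVP in the gas phase for the 2-fluorophenyl member, 10.9 kcal/mol, is higher than that for the difluoromethyl member, 7.3 kcal/mol. The blind forecast of 2.5 kcal/mol for the gap by which the difluoromethyl member would lie below the other, both barriers taken in electronic energy above the separated molecules at ωB97M-V/def2-TZVP//B3LYP-D3(BJ)/def2-SVP in the gas phase, came out 1.1 kcal/mol too small, which counts as a hit.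

How far apart do the barriers stand? In the calculation, the barrier in electronic energy above the separated molecules at ωB97M-V/def2-TZVP//B3LYP-D3(BJ)/def2-SVP in the gas phase of the difluoromethyl member lies 3.6 kcal/mol below that of the 2-fluorophenyl member. Beside this, the geometry optimisations give their own pair of barriers: the barrier in electronic energy above the separated molecules at B3LYP-D3(BJ)/def2-SVP in the gas phase for the difluoromethyl member, 2.1 kcal/mol, is lower than that for the 2-fluorophenyl member, 6.1 kcal/mol.

What do the two transition states look like? The charges are IAO charges and the bond orders are of Wiberg's kind, in the IAO basis, at B3LYP-D3(BJ)/def2-SVP. The group stands on C5. The bond to ask about now is C5-C2. In the optimised structures, C5-C2 at the transition state of the 2-fluorophenyl member, 2.27 Å, is longer than that bond at the transition state of the difluoromethyl member, 2.19 Å. At the sulfur end of the chain, S3-C6 at the transition state of the 2-fluorophenyl member, 2.63 Å, is shorter than that bond at the transition state of the difluoromethyl member, 2.78 Å.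

How evenly do the two bonds change? S3-C6 and C5-C2 are about equally far along at the transition state of the 2-fluorophenyl member. On the position along the path, the transition state is early in both members.

What charge sits on the atom that carries the group? The calculation finds that the charge on C5 at the transition state of the 2-fluorophenyl member, 0.11 e, is more positive than that at the transition state of the difluoromethyl member, 0.06 e.

Where does the step end? The reaction energy in electronic energy between the separate, relaxed molecules of the two sides at ωB97M-V/def2-TZVP//B3LYP-D3(BJ)/def2-SVP in the gas phase for the difluoromethyl member, -57.9 kcal/mol, is lower than that for the 2-fluorophenyl member, -51.3 kcal/mol.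

Does the C5-C2 distance at the transition state go along with the barrier here?

In this pair the lower barrier in electronic energy above the separated molecules at ωB97M-V/def2-TZVP//B3LYP-D3(BJ)/def2-SVP in the gas phase goes with the shorter C5-C2 distance at the transition state.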